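One start, two ends, and both ends give off carbon dioxide. The start is `C[Si](C)(C)C[C@H:8]1[CH:3]=[CH:4][CH2:7][C:1](=O)[O:6]1`. Its ring has six atoms, and an ester group is built into that ring. O6 is bonded to C1, the carbonyl carbon, and to C8, the carbon that carries the trimethylsilylmethyl group. From C1 the ring runs through the methylene carbon C7 to the double bond between C4 and C3, and C3 is bonded to C8.

Drawn out, the path to the Z-alkene is `C[Si](C)(C)C[C@H:8]1[CH:3]=[CH:4][CH2:7][C:1](=O)[O:6]1>>C[Si](C)(C)C/[CH:8]=[CH:3]\[CH:4]=[CH2:7].O=[C:1]=[O:6]`, and the path to the E-alkene is `C[Si](C)(C)C[C@H:8]1[CH:3]=[CH:4][CH2:7][C:1](=O)[O:6]1>>C[Si](C)(C)C/[CH:8]=[CH:3]/[CH:4]=[CH2:7].O=[C:1]=[O:6]`. In the drawings the two reactions change the same atoms. C7-C1 breaks and C8-O6 breaks, and C1 and O6 leave as carbon dioxide, where O6-C1 rises to a double bond. In the open chain left behind, C3-C8 rises to a double bond, C7-C4 rises to a double bond, and C4-C3 drops to a single bond. The list of bonds is one list for both paths.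

The paths part at the new double bond between C3 and C8. On the Z-alkene path the trimethylsilylmethyl group on C8 and the carbon C4 on C3 stand on the same side of that bond. On the E-alkene path they stand on opposite sides.

That leaves a few open questions. How far have the two breaking bonds come at each transition state, and does one of them run ahead of the other? How high is each barrier from the shared start? Where do the two transition states differ, and does any of that go with the barrier?

A word on terms before the bonds: by bond order is meant the Wiberg bond order in the IAO basis, by charge the IAO charge, at B3LYP-D3(BJ)/def2-SVP.

The Z-alkene path comes first. Its optimised transition state has 1.74 Å for C7-C1 and 2.33 Å for C8-O6 at the Z-alkene transition state. C8-O6 is further along than C7-C1 at the Z-alkene transition state. O6, the oxygen that leaves C8, carries -0.49 e on O6 at the Z-alkene transition state.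

Then the same look at the E-alkene path. In the calculation its transition state has 1.67 Å for C7-C1 and 2.28 Å for C8-O6 at the E-alkene transition state. At the E-alkene transition state, C8-O6 is further along than C7-C1. O6 there carries -0.51 e on O6 at the E-alkene transition state. As for the place of the saddle point along the way, the transition state is central in both paths. On the carbon ends of the breaking bonds, the two paths are about the same in the charge on C7, the charge on C8 and the charge on C1, all at the transition state.

Now the energies. The level is ωB97M-V/def2-TZVP//B3LYP-D3(BJ)/def2-SVP in the gas phase, the energies are given in electronic energy and a barrier is counted from the reactant at its lowest located minimum, unless something else is named. Both reactions end in carbon dioxide plus a diene, and the two dienes differ at one double bond. For the overall step, the reaction energy in electronic energy between the separate, relaxed molecules of the two sides at ωB97M-V/def2-TZVP//B3LYP-D3(BJ)/def2-SVP in the gas phase on the E-alkene path, 2.3 kcal/mol, and that on the Z-alkene path, 2.8 kcal/mol, are about the same. For the two barriers themselves, going from the E-alkene path to the Z-alkene path raises the barrier in electronic energy above the reactant at its lowest located minimum at ωB97M-V/def2-TZVP//B3LYP-D3(BJ)/def2-SVP in the gas phase by 9.9 kcal/mol, from 36.0 kcal/mol to 45.9 kcal/mol. The E-alkene path is favoured over the Z-alkene path, of the paths computed. One more pair of barriers comes from the level used for the geometries: the barrier in electronic energy above the reactant at its lowest located minimum at B3LYP-D3(BJ)/def2-SVP in the gas phase on the E-alkene path, 30.0 kcal/mol, is lower than that on the Z-alkene path, 39.3 kcal/mol.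

Back to the two saddle points, set side by side. The bond to the leaving oxygen goes first here. C8-O6 at the Z-alkene transition state, 2.33 Å, is longer than that bond at the E-alkene transition state, 2.28 Å. Then the other breaking bond: C7-C1 at the E-alkene transition state, 1.67 Å, is shorter than that bond at the Z-alkene transition state, 1.74 Å.

Does the C7-C1 distance at the transition state go along with the barrier here?

In this pair the lower barrier in electronic energy above the reactant at its lowest located minimum at ωB97M-V/def2-TZVP//B3LYP-D3(BJ)/def2-SVP in the gas phase goes with the shorter C7-C1 distance at the transition state.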